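Which bonds have to be made and which broken in `Cl[C:2](=[CH2:6])[CH:9]=[O:1].C1C[CH:5]=[CH:3]1>>Cl[C:2]1=[CH:9][O:1][C@@H:5]2CC[C@@H:3]2[CH2:6]1`? As drawn, from left to right, this step is a hetero-Diels-Alder reaction of a heterodiene with an alkene. Two bonds form: C6-C3 and O1-C5. On the left stand two molecules. The first, `[CH2:6]=[C:2](Cl)[CH:9]=[O:1]`, is an unsaturated aldehyde: the methylene carbon C6 is double-bonded to C2, and C2 carries the chlorine and is bonded to the aldehyde carbon C9, which is double-bonded to O1. The second, `[CH:5]1=[CH:3]CC1`, is cyclobutene, a four-membered ring whose double bond is C3-C5; C3 and C5 each carry one hydrogen and one ring methylene group. On the right stands one molecule, `Cl[C:2]1=[CH:9][O:1][C@@H:5]2CC[C@@H:3]2[CH2:6]1`, in which a six-membered ring of O1, C9, C2, C6, C3 and C5 is fused through C3-C5 to the four-membered ring. C6-C2, C9-O1 and C3-C5 each drop to a single bond, and C2-C9 rises to a double bond. The energies are electronic, in the gas phase; a reaction energy is the difference between the separate, relaxed molecules of the two sides; both levels are run on one set of geometries, from B3LYP-D3(BJ)/def2-SVP. The reaction energy of this step is -38.1 kcal/mol at B3LYP-D3(BJ)/def2-SVP, -31.8 kcal/mol at B3LYP-D3(BJ)/def2-TZVP; that is a shift of +6.3 kcal/mol. For this class (174 counted steps), the same change of level shifts the reaction energy by +7.1 kcal/mol in the median, by +6.6 kcal/mol to +7.9 kcal/mol in eight of ten; among those counted, this step lies under that span. For a further step in this class, its reaction energy at B3LYP-D3(BJ)/def2-SVP plus 7.1 kcal/mol stands for the one at B3LYP-D3(BJ)/def2-TZVP, give or take 0.8 kcal/mol, that span's farthest reach from its median; the margin tells how well the one level can stand in for the other in this class, not how accurate either is. For this step the rule yields -38.1 kcal/mol plus 7.1 kcal/mol, that is -31.0 kcal/mol, against -31.8 kcal/mol at B3LYP-D3(BJ)/def2-TZVP; the difference, 0.8 kcal/mol, is inside the margin; since the margin is the span's longer side, a step beyond the end nearer the median can still lie inside it.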